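Notes to self on the formyl shift in `N[C:6](=[O:1])[C:3](N)(N)[CH:7]=O>>N[C:6]([O:1][CH:7]=O)=[C:3](N)N`. What the forecaster could see: the two drawn structures, the list of bonds that change, the level and the medium. What it could not see: any number from the calculation, so no energy, no length, no bond order.

Reading the structures first. In the reactant `N[C:6](=[O:1])[C:3](N)(N)[CH:7]=O`, C3 carries two amino groups, the formyl carbon C7 and the amide carbon C6. O1 is the amide oxygen on C6. In the product `N[C:3](N)=[C:6](N)[O:1][CH:7]=O`, the formyl group sits on O1. On the way, C7-O1 forms. C3-C7 breaks. C3-C6 rises to a double bond. C6-O1 drops to a single bond. The reacting atoms O1, C6, C3 and C7 form a ring of four atoms at the transition state.

Now the forecast, retold briefly. The forecaster reasoned, mistakenly, that the two amino groups on C3 should take up the charge that develops as the formyl group leaves (in an acyl transfer the charge left on C3 is negative, and amino groups are π donors). It thought that the amino group on C6 would make O1 a good nucleophile. To the forecaster the formyl carbon should be an easy target, so that the attack of O1 would look like an acyl transfer inside one molecule. Against this, the forecaster argued that a small cyclic transition state and a shift of a carbon centre of this kind should cost energy, so that the barrier would stay appreciable even with helpful substituents. The forecaster assumed that the product would be somewhat more stable than the reactant, and it inferred that the transition state should sit about midway between the two ends. For the lengths, the forecaster expected both partial bonds to be stretched, with the breaking bond the longer of the two, since it judged that bonds from carbon to oxygen should be shorter than bonds from carbon to carbon.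

On to the optimised saddle point, geometry first. The bond that starts as C3-C7 at 1.54 Å at the reactant end of the path is found as C3-C7 at 2.13 Å at the transition state. The forecast of 2.05 Å for C3-C7 was 0.08 Å too short, which counts as a hit. The other partial bond of the ring appears as C7-O1 at 1.72 Å, on its way to C7-O1 at 1.34 Å at the product end of the path. For this contact, the blind forecast of 1.95 Å for C7-O1 at the transition state was 0.23 Å too long. The vibrational analysis of the saddle point has a single imaginary frequency of 546i cm-1.

How far have the bonds come there? A convention to note for later: the charges are IAO charges and the bond orders are of Wiberg's kind, in the IAO basis, at B3LYP-D3(BJ)/def2-SVP. For the new bond, C7-O1 stands at 46% of its change in bond order at the transition state. For the old one, C3-C7 stands at 66% of its change in bond order. Pooled, on average the two forming and breaking bonds stand at 56% of their change in bond order, and the computed measure of evenness is a synchronicity of 0.83 at the transition state. The two bonds of the backbone show up as C3-C6 with a bond order of 1.19 at the transition state and C6-O1 with a bond order of 1.15. About the course of the path, along the path the bonds change in one stage. As to where the saddle point lies between the two ends, the blind forecast that the transition state would be central holds: this is a central transition state.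

Energies come last. Convention again, once: the level is ωB97M-V/def2-TZVP//B3LYP-D3(BJ)/def2-SVP in the gas phase and the energies are given in electronic energy, unless something else is named; a barrier is counted from the minimum at the reactant end of the path. Between the two minima the calculation finds a reaction energy in electronic energy between the minima at the two ends of the path at ωB97M-V/def2-TZVP//B3LYP-D3(BJ)/def2-SVP in the gas phase that comes to 20.8 kcal/mol. The forecaster's guess that the product would be somewhat more stable than the reactant does not hold at this level. How high is the climb across the three functionals? On the geometries optimised at B3LYP-D3(BJ)/def2-SVP, the saddle point's and those of the minima on both sides, the barrier in electronic energy above the minimum at the reactant end of the path in the gas phase comes to 56.6 kcal/mol at B3LYP-D3(BJ)/def2-SVP, 57.0 kcal/mol at M06-2X/def2-TZVP and 58.3 kcal/mol at ωB97M-V/def2-TZVP. Verdict on the height: the blind forecast of 32.0 kcal/mol for the barrier in electronic energy above the minimum at the reactant end of the path at ωB97M-V/def2-TZVP//B3LYP-D3(BJ)/def2-SVP in the gas phase was 26.3 kcal/mol too low.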